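`Brc1ccc([C@@H:1]2[CH2:3][C@H:10]3[CH:6]=[CH:7][C@@H:2]2[CH:8]=[CH:5]3)cc1`

A para-bromophenyl group sits on C1, a reacting carbon that also bears one hydrogen, and next to it stands C3, a methylene carbon with two hydrogens. The reaction as drawn is `Brc1ccc([C@@H:1]2[CH2:3][C@H:10]3[CH:6]=[CH:7][C@@H:2]2[CH:8]=[CH:5]3)cc1>>Brc1ccc([CH:1]=[CH2:3])cc1.[cH:10]1[cH:6][cH:7][cH:2][cH:8][cH:5]1`. The step drawn here, read from left to right, is a retro-Diels-Alder loss of an alkene from a bicyclooctadiene to an arene.

What does the rest of the aryl group carry? Its bromine stands on the ring carbon opposite the one joined to C1. That ring and its bromine take part in none of the bond changes of this step.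

How is the skeleton of the reactant built? Two bridgehead carbons, C2 and C10, each bear one hydrogen and are joined by three bridges of two carbons each. One bridge is the saturated pair C1 and C3, with C1 bonded to C2 and C3 bonded to C10. Another is the double bond C6-C7, with C7 on C2 and C6 on C10. The third is the double bond C8-C5, with C8 on C2 and C5 on C10. Each of the four alkene carbons bears one hydrogen. Any two bridges make up a six-membered ring, which gives three such rings sharing the two bridgeheads.

Which bonds break? Two single bonds do: C10-C3 and C2-C1, the two links between the saturated bridge and the bridgeheads. No new bond appears between atoms that were unbonded in the reactant.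

What is new in the products? C1-C3 rises to a double bond, so C1 bears the aryl group and one hydrogen, C3 bears two hydrogens, and the molecule is para-bromostyrene. The ring of C10, C6, C7, C2, C8 and C5 is now benzene, each carbon bearing one hydrogen. In it C10-C6, C10-C5, C7-C2 and C2-C8 gain double-bond character, while C6-C7 and C8-C5, drawn double in the reactant, are now bonds of that ring.

Counted from the reactant at its lowest located minimum; in this class one molecule passes through the saddle point; all at B3LYP-D3(BJ)/def2-SVP, geometries and harmonic frequencies too, as an ideal gas at 298.15 K and 1 atm. A Gibbs free energy of activation adds to the electronic barrier the changes in zero-point energy, thermal enthalpy and, times minus the temperature, entropy. This reaction's barrier: 23.3 kcal/mol in electronic energy, 20.4 kcal/mol in free energy; the correction is -2.9 kcal/mol. One molecule keeps its translation and nearly all its rotation: the entropy term alone comes to -0.8 kcal/mol. Four in five of 113 counted reactions of the class show a correction from -3.4 kcal/mol to -2.7 kcal/mol, median -3.0 kcal/mol; here it lies inside that range. Taking 3.0 kcal/mol off the electronic barrier of each of these reactions gave the one in free energy to within 0.4 kcal/mol in at least four cases in five: the margin to keep. What the median correction gives here, 20.3 kcal/mol, misses the computed 20.4 kcal/mol by 0.1 kcal/mol: inside the margin. On the same geometries the more reliable ωB97M-V/def2-TZVP gives this step an electronic barrier of 31.7 kcal/mol.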